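The question is what barrier, what lengths of the new bonds and what look at the top of the climb belong to the step `N[C:1](O)=[O:3].C[CH:5]=[CH2:6]>>C[C@@H:5]1[C@@:1](N)(O)[O:3][CH2:6]1`.

The forecaster thought of a thermal cycloaddition on seeing these structures: the carbonyl double bond of one molecule and the carbon-carbon double bond of the other would unite into a four-membered ring. The forecaster reasoned that a suprafacial union of two pi bonds in such a ring should be orbitally disfavored. A concerted path should then have to pass through a twisted geometry, and it should pay for that twist in its barrier.

C1 carries an amino group and a hydroxy group beside its oxygen O3. The forecaster judged these two groups to be strong lone-pair donors that would make C1 a poor electrophile and push electron density onto O3. C5 bears the methyl group, and C6 is the terminal methylene end. The forecaster expected O3 to reach toward C6. Any positive character should gather on C5, with the methyl group stabilizing it, and bonding to C1 should quench it later. The forecaster argued that the donors on C1 could also shoulder charge. It concluded that the carbon-oxygen bond should be clearly more advanced than the carbon-carbon bond at the top of the climb. It reasoned that C6-O3 should therefore stand shorter and C5-C1 longer, with both still stretched. The forecaster pictured a structure between reactant-like and product-like, and it judged the transition state to be central.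

To name the two molecules, partner A is `[CH2:6]=[CH:5]C`, which bears C5 and C6, and partner B is `N[C:1](=[O:3])O`, which bears C1 and O3. The drawing fixes the bookkeeping of the step. Two bonds form, C5-C1 and C6-O3, while C5-C6 drops to a single bond and C1-O3 drops to a single bond. The four atoms C5, C1, O3 and C6 then make up the ring of the drawn product. The answer now goes through the calculation in a plain sequence: geometry, bond orders, orbitals, energy.

The path runs in one stage. The optimised structure has C5-C1 measuring 2.12 Å at the transition state. The forecast of 2.30 Å for C5-C1 is 0.18 Å longer than the calculated value. The carbon-oxygen contact in that same structure appears as C6-O3 measuring 1.83 Å. The forecast of 1.98 Å for C6-O3 is 0.15 Å longer than the calculated value and counts as a hit. The finished ring has C5-C1 measuring 1.56 Å at the product end of the path and C6-O3 measuring 1.44 Å.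

Lengths alone give only part of the look of the structure, and the electrons come next. By bond order is meant the Wiberg bond order in the IAO basis, by charge the IAO charge, at B3LYP-D3(BJ)/def2-SVP. The two new bonds carry a bond order of 0.33 for C5-C1 at the transition state and a bond order of 0.43 for C6-O3. The two bonds drawn double in the starting molecules carry a bond order of 1.28 for C5-C6 and a bond order of 1.15 for C1-O3. C5-C1 has covered 36% of the way to its product bond order, and C6-O3 has covered 45% of the way to its product bond order. On average the two forming bonds stand at 41% of their change in bond order. The blind forecast that the transition state would be central holds: the transition state is central.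

The energy of the step remains. Energies are given in electronic energy at ωB97M-V/def2-TZVP//B3LYP-D3(BJ)/def2-SVP in the gas phase, unless something else is named, and a barrier is counted from the complex of the two partners. The frontier orbitals of the two molecules come before the climb itself, and for the pairing of partner A with partner B the calculation places the HOMO of partner A at -7.0 eV at B3LYP-D3(BJ)/def2-SVP and the LUMO of partner B at 1.2 eV at B3LYP-D3(BJ)/def2-SVP. The gap from the HOMO of partner A to the LUMO of partner B at B3LYP-D3(BJ)/def2-SVP, 8.2 eV, is larger than the gap from the HOMO of partner B to the LUMO of partner A at B3LYP-D3(BJ)/def2-SVP, 7.9 eV.

The climb can be opened up by asking what each partner pays to take on its shape at the top. The electronic distortion energy of partner B at B3LYP-D3(BJ)/def2-SVP in the gas phase, 22.7 kcal/mol, is larger than that of partner A, 11.8 kcal/mol. The 11.8 kcal/mol of electronic energy to distort partner A, the 22.7 kcal/mol of electronic energy to distort partner B and the electronic interaction energy of 29.2 kcal/mol between them add up to the barrier of 63.7 kcal/mol in electronic energy above the separated molecules at B3LYP-D3(BJ)/def2-SVP in the gas phase. Over the whole step there is a reaction energy of 20.3 kcal/mol in electronic energy between the minima at the two ends of the path at ωB97M-V/def2-TZVP//B3LYP-D3(BJ)/def2-SVP in the gas phase. The height that the step has to clear is a barrier in electronic energy above the complex of the two partners at ωB97M-V/def2-TZVP//B3LYP-D3(BJ)/def2-SVP in the gas phase that comes to 72.3 kcal/mol. The blind forecast of 40.0 kcal/mol for the barrier in electronic energy above the complex of the two partners at ωB97M-V/def2-TZVP//B3LYP-D3(BJ)/def2-SVP in the gas phase lies 32.3 kcal/mol under the calculated value.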